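Which atoms and bonds change in the step `Fc1c(F)c(F)c(C[S:1][O:6][CH2:7][C:4]#[CH:2])c(F)c1F>>Fc1c(F)c(F)c(C[S@@:1]([CH:2]=[C:4]=[CH2:7])=[O:6])c(F)c1F`, and how does this step stand among the steps of its class?

In the reactant, S1 carries two groups: O6 and a methylene carbon that links it to a pentafluorophenyl ring. O6 is bonded in turn to C7, a methylene carbon, and C7 to C4, the inner carbon of a triple bond. The outer carbon of that triple bond, C2, carries one hydrogen. As drawn, from left to right, this step is a [2,3]-sigmatropic rearrangement of a propargylic sulfenate to an allenyl sulfoxide.

The two molecules are isomers, and neither carries a formal charge as drawn. The reacting atoms S1, O6, C7, C4 and C2 make up an open chain in the reactant, with S1 and C2 at its two ends. At the transition state these five atoms form a ring. On the product side, C2-S1 is a new bond and C7-O6 is gone, which leaves O6 bonded to S1 alone. O6-S1 rises to a double bond. C4-C7 also rises to a double bond, and C2-C4, a triple bond in the reactant, is a double bond in the product. C4 now stands at the centre of the allene unit, with a double bond to each neighbour and no hydrogen. C7 is its terminal methylene end, while C2 carries one hydrogen and S1. In the product, S1 bears O6, C2 and the methylene carbon of the pentafluorobenzyl group, and it is a stereocentre drawn with one defined configuration.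

One set of geometries, optimised at B3LYP-D3(BJ)/def2-SVP, serves both levels; by reaction energy is meant the difference between the reactant and the product, each at its lowest located minimum; the comparison is of electronic energies in the gas phase. This step's reaction energy reads 2.4 kcal/mol at B3LYP-D3(BJ)/def2-SVP and -4.3 kcal/mol at ωB97M-V/def2-TZVP, a shift of -6.7 kcal/mol; so the reaction energy changes sign with the level. Over 89 counted steps of this class, the median shift is -7.8 kcal/mol and eight of ten fall between -9.2 kcal/mol and -6.7 kcal/mol; this step, one of those counted, lies at the upper end of that span. Given a further step of the class, take 7.8 kcal/mol off its reaction energy at B3LYP-D3(BJ)/def2-SVP to estimate the one at ωB97M-V/def2-TZVP, with a margin of 1.4 kcal/mol, that span's farthest reach from its median; the margin tells how well the one level can stand in for the other in this class, not how accurate either is. Applied to this step, the rule turns 2.4 kcal/mol into -5.4 kcal/mol (less 7.8 kcal/mol), where ωB97M-V/def2-TZVP gives -4.3 kcal/mol; 1.1 kcal/mol apart, inside the margin.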